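The forecaster in this case had the structures of the two molecules, the bonds that change, the level and the medium; it had no number of the calculation. It could see no energy, distance, bond order or charge. As drawn, from left to right, this step is a transfer of two hydrogens from an amine borane to a carbonyl group. Partner A is `[BH3-:9][NH3+:7]`, which bears H7, H9, N7 and B9, and partner B is `C[C:6](=[O:4])CC(F)(F)F`, which bears O4 and C6. In partner A, H9 sits on B9 and H7 sits on N7, and B9 is bonded to N7. In partner B, C6 carries O4 by a double bond, a methyl group, and a methylene that bears the trifluoromethyl group. Across the step H9-C6 and H7-O4 form, and B9-H9 and H7-N7 break.

The forecaster pictured H9 moving to C6 as a hydride and H7 moving to O4 as a proton. It reasoned that the two transfers would assist one another. The forecaster argued that the trifluoromethyl group should draw electron density away from C6 and make that carbon more willing to accept the hydride. The forecaster judged that electronics would set the barrier, and it concluded with one figure above the separated molecules. For the geometry the forecaster expected the hydride transfer to lead and the proton transfer to lag. It thought the boron-hydrogen bond would be weak and polarized toward hydrogen, so H9 should already have moved some way to C6. It reasoned that the nitrogen-hydrogen bond would be strong, and that O4 would become basic enough to pull the proton only once carbonyl character was lost. H7 should thus still stand on N7, with H7-N7 stretched slightly. The forecaster concluded that the transition state would be early, since the proton should have moved so little and the overall reaction should release energy.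

Energies come first: barriers are counted from the separated molecules; unless something else is named they are given in electronic energy, in the gas phase, at ωB97M-V/def2-TZVP//B3LYP-D3(BJ)/def2-SVP. The climb for this step comes out as a barrier of 4.9 kcal/mol in electronic energy above the separated molecules at ωB97M-V/def2-TZVP//B3LYP-D3(BJ)/def2-SVP in the gas phase. The blind forecast of 22.0 kcal/mol for the barrier in electronic energy above the separated molecules at ωB97M-V/def2-TZVP//B3LYP-D3(BJ)/def2-SVP in the gas phase lies 17.1 kcal/mol over the calculated value. For the step as a whole the calculation puts a reaction energy of -23.1 kcal/mol in electronic energy between the separate, relaxed molecules of the two sides at ωB97M-V/def2-TZVP//B3LYP-D3(BJ)/def2-SVP in the gas phase.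

Bringing the two partners into their shapes at the saddle point has a cost: the electronic distortion energy of partner B at B3LYP-D3(BJ)/def2-SVP in the gas phase, 18.3 kcal/mol, is smaller than that of partner A, 20.8 kcal/mol. Opposite this cost stands an electronic interaction energy of -40.6 kcal/mol between the two distorted partners at the transition state at B3LYP-D3(BJ)/def2-SVP in the gas phase.

The geometry of that saddle point is the next question. The new bond to H9 ends at an H9-C6 distance of 1.11 Å at the product end of the path, and the optimised structure has an H9-C6 distance of 1.38 Å at the transition state. The forecast of 1.45 Å for H9-C6 is 0.07 Å longer than the calculated value and counts as a hit. On the nitrogen side, the path starts from an H7-N7 distance of 1.03 Å at the reactant end of the path, and the optimised structure has an H7-N7 distance of 1.15 Å at the transition state. The forecast of 1.12 Å for H7-N7 is 0.03 Å shorter than the calculated value and counts as a hit. The remaining pair of contacts stands at an H7-O4 distance of 1.36 Å and a B9-H9 distance of 1.37 Å.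

How far the electrons have moved is a separate matter, and here by bond order is meant the Wiberg bond order in the IAO basis, by charge the IAO charge, at B3LYP-D3(BJ)/def2-SVP. Charge passes between the partners: partner A has given up 0.27 e of charge at the transition state, and partner B has taken up 0.27 e of charge at the transition state. In the bonds around the two hydrogens, the bond order of H7-O4 at the transition state, 0.29, is smaller than that of H9-C6, 0.42, and the bond order of B9-H9 at the transition state, 0.51, is smaller than that of H7-N7, 0.60. The heavy-atom framework has a C6-O4 bond order of 1.36 at the transition state and a B9-N7 bond order of 0.92. On the carbon and boron side, H9-C6 stands at 46% of its change in bond order, and B9-H9 stands at 48% of its change in bond order. On the oxygen and nitrogen side, H7-O4 stands at 32% of its change in bond order, and H7-N7 stands at 31% of its change in bond order. Over all of them, the four forming and breaking bonds have made 39% of their change in bond order on average. The blind forecast that the transition state would be early holds: the transition state is early.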